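Let us start with what is on the board. In `O=[C:7]=[C:9](Cl)Cl`, C7 is the carbonyl carbon, joined to oxygen and doubly bonded to C9, and C9 carries two chlorines. In `CC[C:8]#[C:6]C(C)(C)C`, C8 and C6 share a triple bond. C8 bears an ethyl group, and C6 bears a tert-butyl group, whose central carbon is joined to three methyl groups.

Each end of that triple bond can meet either end of the carbon-carbon double bond, and that gives us a fork. Here is one way: `O=[C:7]=[C:9](Cl)Cl.CC[C:8]#[C:6]C(C)(C)C>>CC[C:8]1=[C:6](C(C)(C)C)[C:7](=O)[C:9]1(Cl)Cl`. C7 meets C6, the carbon with the tert-butyl group, and C9 meets C8, so C7-C6 forms and C9-C8 forms. We call this the heavier-group carbon to carbonyl carbon path. Its product is `CCC1=C(C(C)(C)C)C(=O)C1(Cl)Cl`, with the carbonyl carbon next to the tert-butyl carbon and the two chlorines on the ring carbon next to the ethyl carbon.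

Here is the other way: `O=[C:7]=[C:9](Cl)Cl.CC[C:8]#[C:6]C(C)(C)C>>CC[C:8]1=[C:6](C(C)(C)C)[C:9](Cl)(Cl)[C:7]1=O`. Now C7 meets C8, the carbon with the ethyl group, and C9 meets C6, so C7-C8 forms and C9-C6 forms. This is the lighter-group carbon to carbonyl carbon path, and its product is `CC[C:8]1=[C:6](C(C)(C)C)[C:9](Cl)(Cl)[C:7]1=O`. Either way, two new bonds close a four-membered ring. In both products C9-C7 drops to a single bond, and the bond between C6 and C8 stands as a double bond inside the ring.

So the questions on the board are these. How far has each new bond come at the transition state? How high is each barrier? Do the two paths separate at all?

For the first question we need a yardstick: by bond order is meant the Wiberg bond order in the IAO basis, at B3LYP-D3(BJ)/def2-SVP. Take the path that joins C7 to C6. C7-C6 has covered 46% of the way to its product bond order at the transition state of the heavier-group carbon to carbonyl carbon path. On the same path, C9-C8 has covered 8% of the way to its product bond order. Now the path that joins C7 to C8. C7-C8 has covered 53% of the way to its product bond order at the transition state of the lighter-group carbon to carbonyl carbon path. Its partner bond is C9-C6, and here C9-C6 has covered 10% of the way to its product bond order.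

Now we turn to the energies, and we fix the convention for all of them: unless the sentence names something else, read every energy as electronic energy at ωB97M-V/def2-TZVP on geometries from B3LYP-D3(BJ)/def2-SVP in the gas phase and every barrier as measured from the complex of the two partners. Setting the two paths side by side, the barrier in electronic energy above the complex of the two partners at ωB97M-V/def2-TZVP//B3LYP-D3(BJ)/def2-SVP in the gas phase on the lighter-group carbon to carbonyl carbon path, 14.5 kcal/mol, and that on the heavier-group carbon to carbonyl carbon path, 14.2 kcal/mol, are about the same. As a gap, the barrier in electronic energy above the complex of the two partners at ωB97M-V/def2-TZVP//B3LYP-D3(BJ)/def2-SVP in the gas phase of the heavier-group carbon to carbonyl carbon path and that of the lighter-group carbon to carbonyl carbon path lie 0.3 kcal/mol apart, which counts as about the same. For the verdict on the fork, the heavier-group carbon to carbonyl carbon path and the lighter-group carbon to carbonyl carbon path lie too close to name a winner.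

Back to the saddle points, one question at a time. Which of the two new bonds has come further on each path? For the pair that starts at C7 and C6, C7-C6 is further along than C9-C8 at the transition state of the heavier-group carbon to carbonyl carbon path. For the other pair, at the transition state of the lighter-group carbon to carbonyl carbon path, C9-C6 is less advanced than C7-C8. How do the two saddle points compare overall? The two paths are about the same in the mean share of their change in bond order that the two forming bonds have made and the synchronicity, all at the transition state. Where do they stand along the way from complex to ring? The transition state is early in both paths.

Then we look at the two rings at the ends of the paths. In one, the carbonyl carbon neighbours the tert-butyl carbon; in the other, it neighbours the ethyl carbon. The reaction energy in electronic energy between the minima at the two ends of the path at ωB97M-V/def2-TZVP//B3LYP-D3(BJ)/def2-SVP in the gas phase on the heavier-group carbon to carbonyl carbon path, -50.8 kcal/mol, is higher than that on the lighter-group carbon to carbonyl carbon path, -52.9 kcal/mol.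

One last look goes to the level that produced the geometries. The path joining C7 to C6 has a barrier of 11.3 kcal/mol in electronic energy above the complex of the two partners at B3LYP-D3(BJ)/def2-SVP in the gas phase on the heavier-group carbon to carbonyl carbon path. The path joining C7 to C8 has a barrier of 11.8 kcal/mol in electronic energy above the complex of the two partners at B3LYP-D3(BJ)/def2-SVP in the gas phase on the lighter-group carbon to carbonyl carbon path.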